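The forecaster thought first of what the two molecules on the left of the arrow should each bring to the step. The drawing is this: `C[C:6]#[N+:1][N-:3]c1ccccc1.O=C(C(F)(F)F)[CH:4]=[CH2:8]>>C[C:6]1=[N:1][N:3](c2ccccc2)[CH2:8][C@@H:4]1C(=O)C(F)(F)F`. The step drawn here, read from left to right, is a 1,3-dipolar cycloaddition of a nitrile imine to an alkene. Of the two molecules, partner A is `C[C:6]#[N+:1][N-:3]c1ccccc1`, which bears N1, N3 and C6, and partner B is `[CH2:8]=[CH:4]C(=O)C(F)(F)F`, which bears C4 and C8.

What can be read off before anything is weighed? In partner A, C6 carries a methyl group and is joined to N1, while N3 carries the phenyl ring and a formal negative charge. In partner B, C8 is the methylene end of the double bond and C4 carries the trifluoroacetyl group. The drawing has C6-C4 and N3-C8 as new bonds, and C4-C8 drops to a single bond. The product ring has five atoms.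

The forecaster reasoned that the trifluoroacetyl group pulled density out of the double bond of partner B. It reasoned that the filled orbital of partner A should meet the empty orbital of partner B. The forecaster judged those orbitals well matched in energy, so the enthalpic part of the barrier should be small. It expected the lost freedom of two molecules coming together to add a cost in free energy on top. The forecaster concluded that the step should be strongly exergonic. It reasoned that such a step should reach its transition state early. It expected each new bond to stand at its own distance there, both still long.

Each of those claims needs a number, and the first thing to settle is what kind of path there is. The path has a single stage, and its transition state carries a single imaginary frequency of 277i cm-1. How is the motion of that mode shared out? C6-C4 makes up 58% of the stretching of the two forming bonds in the imaginary mode, and N3-C8 makes up 42% of the stretching of the two forming bonds in the imaginary mode.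

A single length says nothing until it is set beside the final length of its bond. For the contact from N3 to the methylene end, the computed path offers N3-C8 at 1.47 Å at the product end of the path and N3-C8 at 2.20 Å at the transition state. The forecast of 2.15 Å for N3-C8 proved 0.05 Å too short, which counts as a hit. What of the carbon-carbon contact? The optimised structures have C6-C4 at 1.54 Å at the product end of the path and C6-C4 at 2.44 Å at the transition state. For this contact, the forecast of 2.40 Å for C6-C4 proved 0.04 Å too short, which counts as a hit.

A length still leaves open how much bond is present, and that calls for a definition. Charges are IAO charges and bond orders are Wiberg bond orders in the IAO basis, at B3LYP-D3(BJ)/def2-SVP. The saddle point has C6-C4 with a bond order of 0.17 at the transition state and N3-C8 with a bond order of 0.30. And the two bonds that give up order? There the same structure has C6-N1 with a bond order of 2.17 and C4-C8 with a bond order of 1.56. How far have the forming bonds come on their way? C6-C4 has covered 16% of the way to its product bond order, and N3-C8 has covered 26% of the way to its product bond order. On average the two forming bonds stand at 21% of their change in bond order, with a synchronicity of 0.77 at the transition state. As to the look of the saddle point, the blind forecast that the transition state would be early holds: this is an early transition state.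

Has charge crossed between the partners by then? Partner A has given up 0.18 e of charge at the transition state, and partner B has taken up 0.18 e of charge at the transition state. Which orbitals are in play can be asked next. Partner A has the HOMO of partner A at -5.4 eV at B3LYP-D3(BJ)/def2-SVP and the LUMO of partner A at -1.0 eV at B3LYP-D3(BJ)/def2-SVP. Partner B has the HOMO of partner B at -7.9 eV at B3LYP-D3(BJ)/def2-SVP and the LUMO of partner B at -2.6 eV at B3LYP-D3(BJ)/def2-SVP. Which pairing stands closer in energy? The gap from the HOMO of partner B to the LUMO of partner A at B3LYP-D3(BJ)/def2-SVP, 6.9 eV, is larger than the gap from the HOMO of partner A to the LUMO of partner B at B3LYP-D3(BJ)/def2-SVP, 2.8 eV.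

Those are shapes and orbitals, and the energies are still to come. A height means nothing until its terms are stated: what follows is free energy (low modes after Grimme, 1 atm) at PBE0-D3(BJ)/def2-TZVP on geometries from B3LYP-D3(BJ)/def2-SVP in the gas phase, with each barrier counted from the separated molecules, wherever nothing else is named. What does it take to bring each partner into the shape it has at the saddle point? The electronic distortion energy of partner A at B3LYP-D3(BJ)/def2-SVP in the gas phase, 10.4 kcal/mol, is larger than that of partner B, 3.8 kcal/mol. Against that stands an electronic interaction energy of -22.0 kcal/mol between the two distorted partners at the transition state at B3LYP-D3(BJ)/def2-SVP in the gas phase.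

What does the whole step give from one side of the arrow to the other? The calculation arrives at a -45.1 kcal/mol reaction energy at PBE0-D3(BJ)/def2-TZVP//B3LYP-D3(BJ)/def2-SVP in the gas phase, in free energy (low modes after Grimme, 1 atm), between the separate, relaxed molecules of the two sides.

That leaves the one question all the others lead to: how high is the barrier, and how much does the answer depend on the method? With the saddle point and the minima on both sides kept as optimised at B3LYP-D3(BJ)/def2-SVP, the barrier in free energy (low modes after Grimme, 1 atm) above the separated molecules in the gas phase comes to 8.4 kcal/mol at B3LYP-D3(BJ)/def2-SVP, 7.2 kcal/mol at B3LYP-D3(BJ)/6-31G(d), 8.1 kcal/mol at PBE0-D3(BJ)/def2-SVP, 13.0 kcal/mol at ωB97X-D/6-311+G(d,p) and 11.0 kcal/mol at PBE0-D3(BJ)/def2-TZVP. The blind forecast of 21.0 kcal/mol for the barrier in free energy (low modes after Grimme, 1 atm) above the separated molecules at PBE0-D3(BJ)/def2-TZVP//B3LYP-D3(BJ)/def2-SVP in the gas phase proved 10.0 kcal/mol too high.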